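The bonds to be made in `CS[CH:3]=[C:4]=O.CO[C:8](OC)=[CH2:5]>>CO[C:8]1(OC)[C:4](=O)[C@H:3](SC)[CH2:5]1` are C3-C5 and C4-C8, and none breaks. The step drawn here, read from left to right, is a [2+2] cycloaddition of a ketene with an alkene to a cyclobutanone.

The ketene `CS[CH:3]=[C:4]=O` has three atoms in a row, C3, C4 and the oxygen, joined by two double bonds. C3 bears one hydrogen and a methylthio group, attached through sulfur, and that sulfur carries a methyl group. C4 bears no hydrogen: its neighbours are C3 and the oxygen, and the bond to the oxygen is double.

The alkene `CO[C:8](OC)=[CH2:5]` has its double bond between C8 and C5. C5 is a methylene end with two hydrogens. C8 has no hydrogen and bears two methoxy groups, each attached through its oxygen. Neither molecule contains a ring, and neither carries a formal charge.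

Each molecule offers one carbon-carbon double bond to the reaction: C3-C4 in the ketene and C8-C5 in the alkene. The atoms pair crosswise. C3, the ketene carbon with the sulfur, is joined to C5, the methylene end, in the new bond C3-C5. C4, the ketene carbon with the oxygen, is joined to C8, the carbon with the two methoxy groups, in the new bond C4-C8. C3-C4 drops to a single bond, and C8-C5 drops to a single bond. The carbon-oxygen double bond at C4 stays as drawn, as do the bonds from C3 to sulfur and from C8 to the methoxy oxygens.

The product `CO[C:8]1(OC)[C:4](=O)[C@H:3](SC)[CH2:5]1` has a new four-membered carbon ring of C3, C4, C8 and C5, with C4 as its ketone carbon and C3 as a stereocentre.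

B3LYP-D3(BJ)/def2-SVP, gas phase, for energies, geometries and harmonic frequencies alike; in this class two molecules meet at the saddle point, and both barriers count from the separated molecules. The energy that vibrations keep at absolute zero, the zero-point energy, differs between starting point and saddle point: that difference is added. This reaction's barrier: 20.1 kcal/mol in electronic energy, 21.4 kcal/mol with zero-point energy; the correction is +1.3 kcal/mol. 86 reactions of the class are counted: their median correction is +1.4 kcal/mol, and four of five run from +0.9 kcal/mol to +1.9 kcal/mol. For a further reaction of the class: its electronic barrier plus 1.4 kcal/mol, margin 0.5 kcal/mol: enough in at least four of five counted reactions. This reaction's own sum, 21.5 kcal/mol, misses the computed 21.4 kcal/mol by 0.1 kcal/mol: inside the margin. With the geometries unchanged, a better level, ωB97M-V/def2-TZVP, gives this step an electronic barrier of 28.8 kcal/mol.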